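`Cl[c:4]1o[cH:6][cH:8][cH:1]1.FC[CH:3]=[O:7]`

Look at the ring of reacting atoms at the saddle point: six atoms, with C4, C1, C8 and C6 from one molecule and C3 and O7 from the other. Here is the step that holds them: `Cl[c:4]1o[cH:6][cH:8][cH:1]1.FC[CH:3]=[O:7]>>FC[C@H:3]1[C@@H:6]2O[C@@:4](Cl)([CH:1]=[CH:8]2)[O:7]1`.

The step drawn here, read from left to right, is a hetero-Diels-Alder reaction of a diene with a heterodienophile.

Now read the drawing with me. What do you see in `Cl[c:4]1[cH:1][cH:8][cH:6]o1`? A five-membered ring with an oxygen in it and a chlorine on C4. And in `[O:7]=[CH:3]CF`? An aldehyde with a fluorine on the carbon next to C3. Which bonds have to change? Two bonds form. C6-C3 forms. C4-O7 forms. C3-O7 drops to a single bond. C1-C4 drops to a single bond. C6-C8 drops to a single bond. C8-C1 rises to a double bond. In the drawn product, the old ring oxygen bridges C4 and C6, and the chlorine stays on C4.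

Where does the geometry come from? The saddle point and the minima on both sides were optimised at B3LYP-D3(BJ)/def2-SVP, and every other level here is a single point on those geometries. What is open, then? How high is the barrier at the geometry's own level? What do the single points give for this same saddle point? How far does each stand from the geometry's own value?

Unless something else is named, an energy here is an electronic energy at B3LYP-D3(BJ)/def2-SVP in the gas phase and a barrier is counted from the separated molecules. For the step you have just read, the calculation finds a 17.9 kcal/mol barrier in electronic energy above the separated molecules at B3LYP-D3(BJ)/def2-SVP in the gas phase. What does the first single point say? It gives a 17.6 kcal/mol barrier in electronic energy above the separated molecules at M06-2X/6-31G(d)//B3LYP-D3(BJ)/def2-SVP in the gas phase. And the second? There you get a 21.5 kcal/mol barrier in electronic energy above the separated molecules at ωB97X-D/6-311+G(d,p)//B3LYP-D3(BJ)/def2-SVP in the gas phase.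

Now turn to the two sides of the reaction, reactants against product. The geometry's own level yields a reaction energy of 1.1 kcal/mol in electronic energy between the separate, relaxed molecules of the two sides at B3LYP-D3(BJ)/def2-SVP in the gas phase. The first single point brings a reaction energy of -6.4 kcal/mol in electronic energy between the separate, relaxed molecules of the two sides at M06-2X/6-31G(d)//B3LYP-D3(BJ)/def2-SVP in the gas phase. The second brings a reaction energy of -0.3 kcal/mol in electronic energy between the separate, relaxed molecules of the two sides at ωB97X-D/6-311+G(d,p)//B3LYP-D3(BJ)/def2-SVP in the gas phase.

Back to the barrier, then, and to the distance of each single point from the geometry's own level, in the same order. Set against B3LYP-D3(BJ)/def2-SVP, M06-2X/6-31G(d)//B3LYP-D3(BJ)/def2-SVP moves the barrier, counted from the separated molecules, by 0.3 kcal/mol: the two values count as about the same; both barriers are in electronic energy in the gas phase. Then comes the second single point: set against B3LYP-D3(BJ)/def2-SVP, ωB97X-D/6-311+G(d,p)//B3LYP-D3(BJ)/def2-SVP raises the barrier, counted from the separated molecules, by 3.6 kcal/mol; both barriers are in electronic energy in the gas phase.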